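`CO[CH2:3]/[CH:4]=[CH:6]\[CH:7]=[CH2:9]>>CO/[CH:3]=[CH:4]/[CH:6]=[CH:7]\[CH3:9]`

`C[Si](C)(C)[CH2:3]/[CH:4]=[CH:6]\[CH:7]=[CH2:9]>>C[Si](C)(C)/[CH:3]=[CH:4]/[CH:6]=[CH:7]\[CH3:9]`

As drawn, from left to right, either reaction is a [1,5]-sigmatropic hydrogen shift.

Same in both: an open-chain conjugated diene with five chain carbons, C3, C4, C6, C7 and C9. C9 is the methylene end, and C3 is a saturated carbon with two hydrogens, one of them H3. The C4-C6 double bond is drawn cis. H3-C3 breaks and H3-C9 forms. C3-C4 rises to a double bond, as does C6-C7; C4-C6 drops to a single bond, as does C7-C9. The one change: the methoxy member has the oxygen of a methoxy group bonded to C3, the trimethylsilyl member the silicon of a trimethylsilyl group. That group therefore sits directly on a reacting atom, the carbon that gives up H3. Both products are conjugated dienes again, with a methyl end at C9 and the group on C3, which keeps one hydrogen. In them C3-C4 is drawn trans and C6-C7 cis.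

A barrier means, for both members, the height above the reactant at its lowest located minimum; each structure is optimised at B3LYP-D3(BJ)/def2-SVP, and the harmonic frequencies are computed on it at the same level; two barriers that lie 1.0 kcal/mol or less apart count as too close to call; the numbers compared are barriers at B3LYP-D3(BJ)/def2-SVP in the gas phase; a zero-point-corrected energy holds the electronic energy and the zero-point energy of the harmonic vibrations.

For the methoxy member the barrier in electronic energy is 31.2 kcal/mol, for the trimethylsilyl member it is 37.1 kcal/mol: the methoxy member has the lower one, by 5.9 kcal/mol.

In the zero-point-corrected energy, the methoxy member has a barrier of 28.3 kcal/mol and the trimethylsilyl member one of 34.2 kcal/mol: the methoxy member has the lower one, by 5.9 kcal/mol.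

The methoxy member's barrier moves by -2.9 kcal/mol from electronic energy to the zero-point-corrected energy, the trimethylsilyl member's by -2.9 kcal/mol; the gap, the trimethylsilyl member's barrier less the methoxy member's, stays at +5.9 kcal/mol: no move, to the tenth.

Over 146 counted pairs, made of 105 reactions of this class, the same change of the kind of energy moves a barrier by 3.0 kcal/mol in the median and a pair's gap by 0.1 kcal/mol, sizes without sign; eight of ten gaps move by 0.2 kcal/mol or less; of the 58 pairs whose gap is called in electronic energy, the order is kept in the zero-point-corrected energy by 56, turned round by none and too close to call for 2; this pair is among those counted.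

As for a further pair of this class, the gap in electronic energy carries over to the zero-point-corrected energy as it is, within 0.2 kcal/mol in eight cases of ten; a barrier by itself moves by 3.0 kcal/mol in the median, at least twice as far as a gap (0.1 kcal/mol); what is counted is how the change of the kind of energy carries through a pair, not the error of the harmonic treatment.

This pair's own move of the gap, 0.0 kcal/mol, lies within the 0.2 kcal/mol of eight in ten; the methoxy member has the lower barrier in electronic energy and in the zero-point-corrected energy alike: the order holds.

How often such an estimate holds was counted on some computed cases of the class; for further cases it may hold less often.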